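Before any calculation, the forecaster could see the two structures, the bonds that change, the level and the medium, and it could see no computed number. The step in question is `Fc1ccc([N:9]=[N+:3]=[N-:5])cc1.C[C:4](C)=[CH:1]CC#N>>C[C:4]1(C)[N:5]=[N:3][N:9](c2ccc(F)cc2)[C@@H:1]1CC#N`. As drawn, from left to right, this step is a 1,3-dipolar cycloaddition of an azide to an alkene. Partner A is `[N-:5]=[N+:3]=[N:9]c1ccc(F)cc1`, which bears N3, N5 and N9, and partner B is `C[C:4](C)=[CH:1]CC#N`, which bears C1 and C4. In partner A, N9 carries the fluorophenyl ring, N5 is the bare end of the azide chain and N3 stands between them. In partner B, C4 carries two methyl groups, while C1 carries a hydrogen and the cyanomethyl chain. Two bonds form, N9-C1 and N5-C4, so a ring of five atoms closes from N9, N3, N5, C4 and C1. C1-C4 and N9-N3 each drop to a single bond.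

The forecaster reasoned that the two methyl groups on C4 would push nucleophilic character onto C1. It reasoned that N9 should be the nucleophilic end of the azide and N5 the electrophilic end. The forecaster concluded that the electronically natural pairing would put N5 on C1. The forecaster judged that the drawn pairing of N5 with C4 and N9 with C1 would work against the polarization of both partners. That mismatch, along with the two methyl groups at C4, was expected to cost somewhat more than a plain aryl azide and a simple alkene. The forecaster expected N9-C1 to be the shorter forming bond at the transition state. N5-C4 should stay longer because of the methyl groups on C4 and the weaker electronic match. The forecaster reasoned that both bonds would be partly formed at that point, and it concluded that the transition state would be central.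

The calculation locates a saddle point with a single imaginary frequency of 374i cm-1, in which the reacting atoms form a ring of five atoms. The path runs in one stage. The optimised saddle point has an N9-C1 distance of 2.18 Å at the transition state. The forecast of 2.15 Å for N9-C1 is 0.03 Å shorter than the calculated value and counts as a hit. The other forming bond shows an N5-C4 distance of 2.10 Å. The forecast of 2.35 Å for N5-C4 is 0.25 Å longer than the calculated value. N5-C4 at the transition state, 2.10 Å, is shorter than N9-C1, 2.18 Å. The forecast that N9-C1 would be the shorter forming bond does not hold. Of the stretching of the two forming bonds in the imaginary mode, N9-C1 makes up 40%, and of the stretching of the two forming bonds in the imaginary mode, N5-C4 makes up 60%. The closed ring has an N9-C1 distance of 1.46 Å at the product end of the path and an N5-C4 distance of 1.49 Å.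

The electronic structure of the saddle point comes next. By bond order is meant the Wiberg bond order in the IAO basis, by charge the IAO charge, at B3LYP-D3(BJ)/def2-SVP. The forming bonds carry a bond order of 0.31 for N9-C1 at the transition state and a bond order of 0.37 for N5-C4. The bonds already present in the partners stand at a bond order of 1.38 for N9-N3, a bond order of 1.47 for C1-C4 and a bond order of 2.08 for N5-N3. N9-C1 stands at 32% of its change in bond order, and N5-C4 stands at 38% of its change in bond order. On average the two forming bonds stand at 35% of their change in bond order. The blind forecast that the transition state would be central does not hold: the transition state is early.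

The next question is how much charge has passed between the partners. Partner A has taken up 0.09 e of charge at the transition state, and partner B has given up 0.09 e of charge at the transition state. The frontier orbitals of the separate molecules give a further view of the two partners. Partner A has the HOMO of partner A at -6.4 eV at B3LYP-D3(BJ)/def2-SVP and the LUMO of partner A at -1.2 eV at B3LYP-D3(BJ)/def2-SVP. Partner B has the HOMO of partner B at -7.1 eV at B3LYP-D3(BJ)/def2-SVP and the LUMO of partner B at -0.1 eV at B3LYP-D3(BJ)/def2-SVP. The gap from the HOMO of partner B to the LUMO of partner A at B3LYP-D3(BJ)/def2-SVP, 5.9 eV, is smaller than the gap from the HOMO of partner A to the LUMO of partner B at B3LYP-D3(BJ)/def2-SVP, 6.3 eV.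

The energy of the step remains. Unless something else is named, barriers are counted from the separated molecules and given in electronic energy, in the gas phase, at PBE0-D3(BJ)/def2-TZVP//B3LYP-D3(BJ)/def2-SVP. The complete step comes with a reaction energy that comes to -30.6 kcal/mol in electronic energy between the separate, relaxed molecules of the two sides at PBE0-D3(BJ)/def2-TZVP//B3LYP-D3(BJ)/def2-SVP in the gas phase. What does reaching the saddle-point geometry cost each partner, and what does their contact return? The 23.7 kcal/mol of electronic energy to distort partner A, the 10.3 kcal/mol of electronic energy to distort partner B and the electronic interaction energy of -20.9 kcal/mol between them add up to the barrier of 13.1 kcal/mol in electronic energy above the separated molecules at B3LYP-D3(BJ)/def2-SVP in the gas phase. How high does the path climb from the two molecules? On the geometries optimised at B3LYP-D3(BJ)/def2-SVP, the saddle point's and those of the minima on both sides, the barrier in electronic energy above the separated molecules in the gas phase comes to 13.1 kcal/mol at B3LYP-D3(BJ)/def2-SVP, 11.7 kcal/mol at B3LYP-D3(BJ)/6-31G(d), 17.8 kcal/mol at B3LYP-D3(BJ)/def2-TZVP, 18.9 kcal/mol at ωB97X-D/6-311+G(d,p) and 17.7 kcal/mol at PBE0-D3(BJ)/def2-TZVP. The blind forecast of 25.0 kcal/mol for the barrier in electronic energy above the separated molecules at PBE0-D3(BJ)/def2-TZVP//B3LYP-D3(BJ)/def2-SVP in the gas phase lies 7.3 kcal/mol over the calculated value.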